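Read from the structures, the step `C[CH2:7][OH:4].CC(C)(F)[CH:5]=[O:6]>>C[CH:7]=[O:4].CC(C)(F)[CH2:5][OH:6]` places a methyl group, the oxygen O4 and two hydrogens, one of them H7, on C7, while O4 carries H4. In the other partner, C5 is a carbonyl carbon that bears one hydrogen and is double-bonded to O6. Its neighbour is a carbon with one fluorine and two methyl groups. The fluorine therefore stands one carbon away from C5, and none of these substituents is a reacting atom.

As drawn, from left to right, this step is an uncatalysed transfer of two hydrogens from an alcohol to a carbonyl group.

The drawing demands four bond changes among these atoms. H7-C7 and O4-H4 break, while H7-C5 and H4-O6 form. C7-O4 rises to a double bond and C5-O6 drops to a single bond.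

The saddle point and the minima on both sides were optimised at B3LYP-D3(BJ)/def2-SVP in the gas phase, and each other level in this discussion is a single point on those structures. How high is the saddle point at the level of the geometry? What do the other levels give for the same structures, and how far does each stand from the geometry's own level?

Unless the sentence names something else, read every energy as electronic energy at B3LYP-D3(BJ)/def2-SVP in the gas phase and every barrier as measured from the separated molecules. The saddle point of this step carries a barrier of 15.9 kcal/mol above the separated molecules, in electronic energy at B3LYP-D3(BJ)/def2-SVP in the gas phase. A first single point on these structures yields a barrier of 24.5 kcal/mol above the separated molecules, in electronic energy at B3LYP/6-31G(d)//B3LYP-D3(BJ)/def2-SVP in the gas phase. With the functional of the geometry and another basis set, the calculation arrives at a barrier of 21.7 kcal/mol above the separated molecules, in electronic energy at B3LYP-D3(BJ)/def2-TZVP//B3LYP-D3(BJ)/def2-SVP in the gas phase. A level that differs from the geometry's own in both functional and basis set provides a barrier of 24.0 kcal/mol above the separated molecules, in electronic energy at M06-2X/6-311+G(d,p)//B3LYP-D3(BJ)/def2-SVP in the gas phase. Keeping the basis set of the geometry under another functional, the saddle point has a barrier of 19.3 kcal/mol above the separated molecules, in electronic energy at ωB97X-D/def2-SVP//B3LYP-D3(BJ)/def2-SVP in the gas phase.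

What of the two ends of the step, the separate alcohol and aldehyde against the separate products? The level of the geometry assigns the step a -5.1 kcal/mol reaction energy between the separate, relaxed molecules of the two sides, in electronic energy at B3LYP-D3(BJ)/def2-SVP in the gas phase. In the same sequence of single points, the first assigns it a -4.5 kcal/mol reaction energy between the separate, relaxed molecules of the two sides, in electronic energy at B3LYP/6-31G(d)//B3LYP-D3(BJ)/def2-SVP in the gas phase. The second yields a -4.2 kcal/mol reaction energy between the separate, relaxed molecules of the two sides, in electronic energy at B3LYP-D3(BJ)/def2-TZVP//B3LYP-D3(BJ)/def2-SVP in the gas phase. The third provides a -4.9 kcal/mol reaction energy between the separate, relaxed molecules of the two sides, in electronic energy at M06-2X/6-311+G(d,p)//B3LYP-D3(BJ)/def2-SVP in the gas phase. The fourth returns a -5.1 kcal/mol reaction energy between the separate, relaxed molecules of the two sides, in electronic energy at ωB97X-D/def2-SVP//B3LYP-D3(BJ)/def2-SVP in the gas phase.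

How large is the shift in the barrier for each single point, taken in that same sequence? For the first, with B3LYP-D3(BJ)/def2-SVP as the reference, B3LYP/6-31G(d)//B3LYP-D3(BJ)/def2-SVP gives a barrier, counted from the separated molecules, that is 8.6 kcal/mol higher, in electronic energy in the gas phase. For the second, with B3LYP-D3(BJ)/def2-SVP as the reference, B3LYP-D3(BJ)/def2-TZVP//B3LYP-D3(BJ)/def2-SVP gives a barrier, counted from the separated molecules, that is 5.8 kcal/mol higher, in electronic energy in the gas phase. For the third, with B3LYP-D3(BJ)/def2-SVP as the reference, M06-2X/6-311+G(d,p)//B3LYP-D3(BJ)/def2-SVP gives a barrier, counted from the separated molecules, that is 8.1 kcal/mol higher, in electronic energy in the gas phase. For the fourth, with B3LYP-D3(BJ)/def2-SVP as the reference, ωB97X-D/def2-SVP//B3LYP-D3(BJ)/def2-SVP gives a barrier, counted from the separated molecules, that is 3.4 kcal/mol higher, in electronic energy in the gas phase.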